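In `C/[C-:6]=[N+:3](\N)[C:9](N)=O>>C/[C:6]([C:9](N)=O)=[N:3]\N`, a methyl group sits on C6, an amino group sits on N3, and C9, bound to N3, bears an amino group and a carbonyl oxygen. A class here gathers steps in which the same bonds change; in this step a carbon-carbon bond forms and a carbon-nitrogen bond breaks; its fellow members are steps that start from one molecule, from a public data set, recomputed here. Membership goes by the changing bonds and by which of them share an atom, not by what else the molecule bears; the largest member has 10 non-hydrogen atoms. The reactant `C/[C-:6]=[N+:3](\N)[C:9](N)=O` is an open chain with two formal charges on neighbouring atoms: C6 is negative, N3 is positive, and a double bond joins them. C6 carries no hydrogen; the methyl group and N3 are its only neighbours. N3 has three neighbours, namely C6, the nitrogen of its amino group and C9. C9 is the carbonyl carbon of a primary amide group, attached to the rest of the molecule through N3 alone. Two bonds change, and they share C9: the amide group passes from N3 to the adjacent C6; the C9-N3 bond breaks and the C9-C6 bond forms in the same step. The product `C/[C:6](=[N:3]\N)[C:9](N)=O` is an uncharged hydrazone. Its new bond ties C9 to C6, which now bears the methyl group and the amide group beside its double bond to N3, while the amino group is now the one single-bonded neighbour of N3. On geometries from B3LYP-D3(BJ)/def2-SVP throughout: electronic energies in the gas phase, with barriers from the minimum at the reactant end of the path. At B3LYP/def2-SVP this step's barrier is 37.0 kcal/mol, at B3LYP-D3(BJ)/def2-SVP 37.3 kcal/mol: a move by +0.3 kcal/mol. In its class, 155 steps computed alike, the same change comes to +0.3 kcal/mol in the median and to between -0.3 kcal/mol and +0.8 kcal/mol in eight of ten: this step lies inside that span. The class's median move is small, +0.3 kcal/mol, so it is the allowance that counts; take the barrier at B3LYP/def2-SVP of a next step computed alike and add the median of its class; the barrier at B3LYP-D3(BJ)/def2-SVP should lie within 0.6 kcal/mol of that: eight of ten or more of the counted steps lay inside. Taken as it is, this step's barrier at B3LYP/def2-SVP misses the one at B3LYP-D3(BJ)/def2-SVP by 0.3 kcal/mol; adding the median gives 37.3 kcal/mol and leaves 0.0 kcal/mol: within the allowance. The 155 steps counted include this step.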